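In `[H]/N=[C:8](\N)[N:2](C)[CH2:7][N:4](C)C>>C[N:2]=[CH2:7].[H]/N=[C:8](\N)[N:4](C)C`, C8 carries an imino group with its hydrogen and an amino group, N2 carries one methyl group and N4 two, and the methylene carbon C7 links N2 to N4. What changes in this step is this: a carbon-nitrogen bond forms, two carbon-nitrogen bonds break and a carbon-nitrogen single bond becomes a double bond; the class of this step holds steps that start from one molecule, taken from a public data set and computed anew, that share one pattern of such changes with it. In the steps of one class the same bonds change and the same ones share an atom; the members have at most 10 non-hydrogen atoms. The reactant is a single open-chain molecule, and no atom in it or in either product bears a formal charge as drawn. Three nitrogen atoms stand on C8, and two atoms, N2 and C7, separate it from N4. N2 is the nitrogen that C8 gives up: N2-C8 breaks. The methylene carbon also parts from N4: C7-N4 breaks. N4 then stands on C8 in the place of N2: N4-C8 forms. Between the two atoms that remain bonded, C7-N2 rises to a double bond. At the saddle point of the calculation, C8, N2, C7 and N4 make up a ring of four atoms. Two molecules result: `[CH2:7]=[N:2]C`, new in its double bond between N2 and C7, where N2 bears one methyl group and C7 two hydrogens, and `[H]/N=[C:8](\N)[N:4](C)C`, new in its bond from C8 to N4, which bears two methyl groups. The two barriers told here count from the minimum at the reactant end of the path; in this class one molecule passes through the saddle point; all at B3LYP-D3(BJ)/def2-SVP in the gas phase, the geometries and harmonic frequencies too. Vibrations keep half a quantum each even at absolute zero: the zero-point energy; its change on the way to the saddle point goes into the barrier. This step has an electronic barrier of 59.4 kcal/mol; with zero-point energy it stands at 57.6 kcal/mol: a correction of -1.8 kcal/mol. 156 steps of the class are counted: their median correction is -2.5 kcal/mol, and four of five run from -3.6 kcal/mol to -1.6 kcal/mol; this step's correction lies inside that range. With 2.5 kcal/mol taken off, the electronic barrier met the barrier with zero-point energy within 1.1 kcal/mol in at least four of five counted steps; the same serves for a further step of the class. Here: 56.9 kcal/mol with the median correction, 57.6 kcal/mol by the calculation: 0.7 kcal/mol apart, inside the margin.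

How often such an estimate holds was counted on some computed cases of the class; for further cases it may hold less often.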